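`C/[C:6](=[N:7]\c1cccc(F)c1)[O:1][c:2]1ccccc1`

Start with what sits on the reacting atoms. C6 carries a methyl group, a double bond to N7 and a single bond to O1. N7 carries a phenyl ring with fluorine in the meta position. O1 carries a plain phenyl ring through its ring carbon C2. The step as drawn is `C/[C:6](=[N:7]\c1cccc(F)c1)[O:1][c:2]1ccccc1>>C[C:6]([N:7](c1cccc(F)c1)[c:2]1ccccc1)=[O:1]`. As drawn, from left to right, this step is a Chapman rearrangement. The plain phenyl ring moves from oxygen to nitrogen: C2-N7 forms and C2-O1 breaks. In the same step O1-C6 rises to a double bond and C6-N7 drops to a single bond.

The forecaster pictured N7 attacking the ring carbon C2 while O1 left. The forecaster reasoned that the ring bearing C2 had no activating group to support the negative charge building on it. It judged N7 somewhat less nucleophilic for its fluorinated ring. It thought C6, N7, C2 and O1 would be forced into a tight geometry. It thought the gas phase would offer no solvent to help separate charge.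

For the overall energy, the forecaster reasoned that an amide carbonyl was much stronger than the carbon-nitrogen double bond and carbon-oxygen single bond it replaced. It thought the nitrogen lone pair would add delocalization in the amide. It thought two aryl groups on one nitrogen would twist and give some of that back. The forecaster concluded that the product should lie below the reactant.

Now the numbers. Energies are given in electronic energy at ωB97M-V/def2-TZVP//B3LYP-D3(BJ)/def2-SVP in the gas phase, unless something else is named, and a barrier is counted from the reactant at its lowest located minimum. For this saddle point the calculation finds a barrier in electronic energy above the reactant at its lowest located minimum at ωB97M-V/def2-TZVP//B3LYP-D3(BJ)/def2-SVP in the gas phase that comes to 43.7 kcal/mol. The blind forecast of 42.0 kcal/mol for the barrier in electronic energy above the reactant at its lowest located minimum at ωB97M-V/def2-TZVP//B3LYP-D3(BJ)/def2-SVP in the gas phase lies 1.7 kcal/mol under the calculated value and counts as a hit.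

The same structures can be rescored with other methods. Keeping the structures of the saddle point and of the minima on both sides as B3LYP-D3(BJ)/def2-SVP gave them, the barrier in electronic energy above the reactant at its lowest located minimum in the gas phase is 42.1 kcal/mol at B3LYP-D3(BJ)/def2-SVP, 42.0 kcal/mol at B3LYP-D3(BJ)/6-31G(d), 46.0 kcal/mol at M06-2X/6-311+G(d,p), 44.0 kcal/mol at ωB97X-D/def2-SVP and 43.7 kcal/mol at ωB97M-V/def2-TZVP. Taking the geometry's own method as the reference, in electronic energy in the gas phase, the change from B3LYP-D3(BJ)/def2-SVP to B3LYP-D3(BJ)/6-31G(d)//B3LYP-D3(BJ)/def2-SVP moves the barrier, counted from the reactant at its lowest located minimum, by 0.2 kcal/mol, which counts as about the same. Next, in electronic energy in the gas phase, the change from B3LYP-D3(BJ)/def2-SVP to M06-2X/6-311+G(d,p)//B3LYP-D3(BJ)/def2-SVP raises the barrier, counted from the reactant at its lowest located minimum, by 3.9 kcal/mol. Then, in electronic energy in the gas phase, the change from B3LYP-D3(BJ)/def2-SVP to ωB97X-D/def2-SVP//B3LYP-D3(BJ)/def2-SVP raises the barrier, counted from the reactant at its lowest located minimum, by 1.9 kcal/mol.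

Solvent comes last. Going from the gas phase to a conductor-like polarizable continuum model of acetonitrile at B3LYP-D3(BJ)/def2-SVP, in electronic energy, lowers the barrier, counted from the reactant at its lowest located minimum, by 1.2 kcal/mol. Alongside it, going from the gas phase to the SMD (solvation model based on density) continuum model of acetonitrile at B3LYP-D3(BJ)/def2-SVP, in electronic energy, lowers the barrier, counted from the reactant at its lowest located minimum, by 1.6 kcal/mol. Finally, going from the gas phase to a conductor-like polarizable continuum model of toluene at B3LYP-D3(BJ)/def2-SVP, in electronic energy, moves the barrier, counted from the reactant at its lowest located minimum, by 0.6 kcal/mol, which counts as about the same.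

The step ends at the amide `CC(=O)N(c1ccccc1)c1cccc(F)c1`. The path has a -13.9 kcal/mol reaction energy in electronic energy between the minima at the two ends of the path at ωB97M-V/def2-TZVP//B3LYP-D3(BJ)/def2-SVP in the gas phase. The geometry's own method gives a -15.2 kcal/mol reaction energy in electronic energy between the minima at the two ends of the path at B3LYP-D3(BJ)/def2-SVP in the gas phase. The separate molecules show a -14.3 kcal/mol reaction energy in electronic energy between the separate, relaxed molecules of the two sides at ωB97M-V/def2-TZVP//B3LYP-D3(BJ)/def2-SVP in the gas phase. The blind forecast of -18.0 kcal/mol for the reaction energy in electronic energy between the separate, relaxed molecules of the two sides at ωB97M-V/def2-TZVP//B3LYP-D3(BJ)/def2-SVP in the gas phase lies 3.7 kcal/mol under the calculated value.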